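`[CH:7]#[N+:3][S-:6].c1cncc([C:9]2=[CH:1]CCC2)c1>>c1cncc([C@:9]23CCC[C@H:1]2[S:6][N:3]=[CH:7]3)c1`

`[CH:7]#[N+:3][S-:6].CC(C)[C:9]1=[CH:1]CCC1>>CC(C)[C@@:9]12CCC[C@@H:1]1[S:6][N:3]=[CH:7]2`

The two reactions drawn here belong to one class: read from left to right, each is a 1,3-dipolar cycloaddition of a nitrile sulfide to an alkene.

The three-atom partner is the same in both reactions: a nitrile sulfide in which C7 carries one hydrogen and is triply bonded to N3, and N3, with a formal positive charge, is bonded to S6, with a formal negative charge. The alkene in both is a cyclopentene whose ring double bond is C9-C1; C1 carries one hydrogen and C9 carries none. Two new bonds form, C7-C9 and S6-C1, and no atom or group leaves. C9-C1 drops to a single bond, and C7-N3 drops to a double bond. The one group that is changed stands on C9, an atom that gains a bond, and it stays there. In the 3-pyridyl member this group is a pyridine ring attached through the carbon meta to its nitrogen; in the isopropyl member it is a three-carbon group attached through the carbon that bears two methyl groups. Each product is a bicycle: a new five-membered ring of C7, N3, S6, C1 and C9 is fused to the carbocycle along C9-C1. The formal charges are gone, and C9 now has four carbon neighbours.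

Each structure is the one optimised at B3LYP-D3(BJ)/def2-SVP, whatever the level of its energy; at 1.0 kcal/mol or less a gap counts as too close to call; the zero of both barriers is the separated molecules; every barrier below is an electronic energy in the gas phase. At B3LYP-D3(BJ)/def2-SVP the barrier is 3.0 kcal/mol for the 3-pyridyl member and 4.1 kcal/mol for the isopropyl member: the 3-pyridyl member has the lower barrier, by 1.1 kcal/mol. At B3LYP-D3(BJ)/def2-TZVP one finds a barrier of 5.6 kcal/mol for the 3-pyridyl member and of 6.8 kcal/mol for the isopropyl member; the gap is 1.2 kcal/mol, and the lower barrier is the 3-pyridyl member's. With the change of level the 3-pyridyl member's barrier moves by +2.6 kcal/mol and the isopropyl member's by +2.7 kcal/mol; taken as the isopropyl member's barrier less the 3-pyridyl member's, the gap is +1.1 kcal/mol at B3LYP-D3(BJ)/def2-SVP and +1.2 kcal/mol at B3LYP-D3(BJ)/def2-TZVP, a move of 0.1 kcal/mol. With 522 pairs of 364 reactions of this class counted, barriers move by 2.7 kcal/mol in the median, gaps by 0.4 kcal/mol, each taken without its sign; in eight of ten pairs the gap moves by 0.8 kcal/mol at most; of the 284 pairs whose gap is called at B3LYP-D3(BJ)/def2-SVP, the order at B3LYP-D3(BJ)/def2-TZVP is the same in 254, the reverse in none and too close to call in 30; this pair is among those counted. Where a further pair of the class comes in, the gap at B3LYP-D3(BJ)/def2-TZVP is estimated as the gap at B3LYP-D3(BJ)/def2-SVP, plus or minus 0.8 kcal/mol in eight cases of ten; a single barrier is another matter: its median move, 2.7 kcal/mol, is at least twice the gap's, 0.4 kcal/mol; how true either level is lies outside these numbers. This pair's own move of the gap, 0.1 kcal/mol, lies within the 0.8 kcal/mol that covers eight cases of ten; the pair's order holds: the 3-pyridyl member has the lower barrier at B3LYP-D3(BJ)/def2-SVP and at B3LYP-D3(BJ)/def2-TZVP.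

How often such an estimate holds was counted on some computed cases of the class; for further cases it may hold less often.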